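`[CH2:9]=[CH:7][CH:8]=[CH2:3].C1CC1[CH:5]=[O:1]>>C1CC1[C@@H:5]1[CH2:9][CH:7]=[CH:8][CH2:3][O:1]1`

`FC(F)(F)/[CH:9]=[CH:7]/[CH:8]=[CH2:3].C1CC1[CH:5]=[O:1]>>FC(F)(F)[C@@H:9]1[CH:7]=[CH:8][CH2:3][O:1][C@@H:5]1C1CC1`

The two reactions drawn here belong to one class: read from left to right, each is a hetero-Diels-Alder reaction of a diene with a heterodienophile.

The single change between the two structures is the group on C9: a hydrogen atom in the hydrogen member, a trifluoromethyl group in the trifluoromethyl member. C9 is an end of the diene and gains a bond, so the changed group sits directly on a reacting atom. The diene of the hydrogen member is butadiene, a chain of four carbons in the order C9, C7, C8, C3, with double bonds C9-C7 and C8-C3. The trifluoromethyl member has the same chain, with its group trans to C8 across C9-C7. The partner in both members is cyclopropanecarbaldehyde, whose carbonyl carbon C5 bears the cyclopropyl ring and is double-bonded to O1. In both reactions two bonds form, C9-C5 and C3-O1. C9-C7, C8-C3 and C5-O1 each drop to a single bond, and C7-C8 rises to a double bond. Each product is a six-membered ring of O1, C3, C8, C7, C9 and C5, with its one ring double bond at C7-C8 and the cyclopropyl ring on C5. In the hydrogen member's product C9 is a methylene carbon; in the trifluoromethyl member's product C9 is a stereocentre bearing the trifluoromethyl group, adjacent to the stereocentre C5.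

Every barrier below is an electronic energy at B3LYP-D3(BJ)/def2-SVP; the zero of both barriers is the separated molecules; at 1.0 kcal/mol or less a gap counts as too close to call; the energies in both media rest on the geometries optimised in the gas phase.

For the hydrogen member the barrier in the gas phase is 24.4 kcal/mol, for the trifluoromethyl member it is 21.7 kcal/mol; the trifluoromethyl member's is the lower by 2.7 kcal/mol.

In a conductor-like polarizable continuum model of acetonitrile, the hydrogen member has a barrier of 25.4 kcal/mol and the trifluoromethyl member one of 23.5 kcal/mol; between the two lies a gap of 1.9 kcal/mol, the trifluoromethyl member being the lower.

The barriers move by +1.0 kcal/mol for the hydrogen member and by +1.8 kcal/mol for the trifluoromethyl member between the gas phase and the conductor-like model of acetonitrile; taken as the trifluoromethyl member's barrier less the hydrogen member's, the gap is -2.7 kcal/mol in the gas phase and -1.9 kcal/mol in the conductor-like model of acetonitrile, a move of 0.8 kcal/mol.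

For the 501 pairs counted in this class, which 513 reactions make up, a gap moves by 0.6 kcal/mol in the median where a barrier moves by 0.9 kcal/mol (sizes alone), and by 1.3 kcal/mol or less in eight pairs of ten; among the 350 pairs with a called gap in the gas phase the order is the same in the conductor-like model of acetonitrile for 322, the other way round for none and too close to call for 28; this pair is one of those counted.

When a further pair of the class is taken up, the gap in the gas phase stands for the gap in the conductor-like model of acetonitrile, give or take 1.3 kcal/mol in eight cases of ten; a single barrier moves further, though by less than twice as much: 0.9 kcal/mol in the median against 0.6 kcal/mol; how true the continuum model is lies outside these numbers.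

The gap of this pair moves by 0.8 kcal/mol, which lies within the 1.3 kcal/mol of eight in ten; the pair's order holds: the trifluoromethyl member has the lower barrier in the gas phase and in the conductor-like model of acetonitrile.

How often such an estimate holds was counted on some computed cases of the class; for further cases it may hold less often.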